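`COC[N+:3]([B-:9](Cl)(Cl)[CH2:4][CH:7]=[CH2:5])=[CH2:8]`

The bonds you have to make and break are C5-C8, which forms, and C4-B9, which breaks, in this reaction: `COC[N+:3]([B-:9](Cl)(Cl)[CH2:4][CH:7]=[CH2:5])=[CH2:8]>>COC[N:3]([B:9](Cl)Cl)[CH2:8][CH2:5][CH:7]=[CH2:4]`. As drawn, from left to right, this step is a transfer of the allyl group from boron to the imine carbon within the adduct of an allylborane with an imine, over a ring of six, giving an aminoborane. What are you looking at on the left? The reactant `[CH2:5]=[CH:7][CH2:4][B-:9](Cl)(Cl)[N+:3](=[CH2:8])COC` is a neutral molecule with two formal charges: plus on N3, minus on B9. N3 bears the methoxymethyl group, is bonded to B9, and is joined by a double bond to C8, a methylene end. B9 has four neighbours: two chlorine atoms, N3 and C4. From C4 the allyl chain runs to C7, and C7 is joined by a double bond to C5, the other methylene end. Where does the new bond land? It joins C5 to C8. And the double bonds? N3-C8 drops to a single bond, C5-C7 drops to a single bond, and C7-C4 rises to a double bond. The product `[CH2:4]=[CH:7][CH2:5][CH2:8][N:3](COC)[B:9](Cl)Cl` carries no formal charges: B9 now bears two chlorine atoms and N3, and C8 bears N3 and C5, in a chain that ends in the methylene C4. Geometries from B3LYP-D3(BJ)/def2-SVP; on them electronic energies in the gas phase, barriers from the reactant at its lowest located minimum. This step's numbers are for its boat transition state. At B3LYP/def2-SVP this step's barrier is 14.6 kcal/mol, at B3LYP-D3(BJ)/def2-SVP 13.1 kcal/mol: a move by -1.5 kcal/mol. Of its class 192 steps are computed alike: for them that move has a median of -1.5 kcal/mol, and eight of ten lie between -2.7 kcal/mol and -0.6 kcal/mol: this step lies inside that span. For a next step of this class computed alike, add the class's median to its barrier at B3LYP/def2-SVP and allow 1.2 kcal/mol either way for the barrier at B3LYP-D3(BJ)/def2-SVP: eight of ten or more of the counted steps lay inside. By themselves this step's two barriers differ by 1.5 kcal/mol; the class's median added gives a sum of 13.1 kcal/mol, 0.0 kcal/mol away: within the allowance. The 192 steps counted include this step.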